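Start with the groups that sit on and next to the reacting atoms in this reaction: `C[CH:7]([CH3:1])[S@@:9](C)=[N:2]C(=O)c1ccc(F)cc1>>C[CH:7]=[CH2:1].C[S:9][NH:2]C(=O)c1ccc(F)cc1`. As drawn, from left to right, this step is a syn elimination of a sulfilimine over five centres, the nitrogen taking the beta hydrogen, giving an alkene and a sulfenamide. What sits on the sulfur, S9? Three neighbours: a methyl group, the nitrogen N2 through a bond drawn double, and C7, the methine carbon of an isopropyl group. What does C7 carry? Besides S9 it bears one hydrogen and two methyl groups; the carbon of one of these methyl groups is C1, and H1 is one of its three hydrogens. And the nitrogen? N2 bears no hydrogen in the reactant; beyond S9, its one other neighbour is the carbonyl carbon of a para-fluorobenzoyl group. The drawing also marks a configuration at S9. Which bonds change? H1-N2 forms, C1-H1 breaks, and C7-S9 breaks. C1-C7 rises to a double bond. What is new on the right? You now have two molecules: the alkene, with its double bond between C1 and C7, and the sulfenamide, in which N2 bears the former H1 and the sulfur-nitrogen bond is drawn single, with S9 bearing only its methyl group and N2.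

The geometries come from B3LYP-D3(BJ)/def2-SVP; the barriers, electronic energies in the gas phase, count from the reactant at its lowest located minimum. At B3LYP/def2-SVP this step's barrier is 23.5 kcal/mol, at B3LYP-D3(BJ)/def2-SVP 23.9 kcal/mol: a move by +0.4 kcal/mol. The moves of 95 steps computed alike in its class have the median 0.0 kcal/mol; eight of ten are found in the span from -0.8 kcal/mol to +0.8 kcal/mol: this step lies inside that span. The class's median move, 0.0 kcal/mol, is slight, and the allowance is what counts; for a next step computed alike, put the B3LYP-D3(BJ)/def2-SVP barrier at the B3LYP/def2-SVP barrier plus the class's median, allowance 0.8 kcal/mol: no fewer than eight of ten counted steps lay within the allowance. Left as it stands, this step's 23.5 kcal/mol at B3LYP/def2-SVP lies 0.4 kcal/mol from its barrier at B3LYP-D3(BJ)/def2-SVP; with the median added the sum reads 23.5 kcal/mol and misses by 0.4 kcal/mol: within the allowance. None of the 95 steps counted is this step. B3LYP-D3(BJ)/def2-SVP puts this step's barrier too low: on the same geometries ωB97M-V/def2-TZVP gives 34.5 kcal/mol.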